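`CC(=O)Oc1c[c:8]([O:6][CH2:2][CH:9]=[CH2:7])[cH:3][cH:5][cH:4]1>>CC(=O)OC1=C[C:8](=[O:6])[C@H:3]([CH2:7][CH:9]=[CH2:2])[CH:5]=[CH:4]1`

`Br[c:10]1c[c:8]([O:6][CH2:2][CH:9]=[CH2:7])[cH:3][cH:5][cH:4]1>>Br[C:10]1=C[C:8](=[O:6])[C@@H:3]([CH2:7][CH:9]=[CH2:2])[CH:5]=[CH:4]1`

The two reactions shown share their class: either one, taken from left to right as drawn, is a Claisen-type [3,3]-sigmatropic rearrangement of an allyl vinyl or allyl aryl ether, sulfide or amine.

Where the acetoxy member has an acetoxy group on a ring carbon, the bromo member has a bromine atom; in the bromo member this carbon bears the label C10. On the left-hand side of each reaction stands a benzene ring in which C8 carries O6, and O6 carries an allyl chain running C2, C9, C7. On the right-hand side stands a six-membered ring with a ketone at C8, and that chain now hangs on C3 through C7, with one hydrogen beside it on C3. In both reactions, C3-C7 forms and O6-C2 breaks. C8-O6, C2-C9 and C5-C4 each rise to a double bond, while C9-C7, C3-C8 and C3-C5 each drop to a single bond. The changed group stands at one position on both sides. Its ring carbon is bonded to C4, an atom whose bonds change, and is linked to C8 through one unlabelled ring carbon. That ring carbon lies across the ring from C3, further off from the atoms of the bonds that form and break.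

One definition serves both members: right-hand side less left-hand side, taken between the reactant and the product, each at its lowest located minimum; neither the kind of energy nor the medium changes: each number is an electronic reaction energy in the gas phase; structures are not part of the comparison: reactants and products are those optimised at B3LYP-D3(BJ)/def2-SVP for both levels; lower means further towards the negative; at 1.0 kcal/mol or less apart, two reaction energies are too close to call. The acetoxy member's reaction energy at M06-2X/def2-TZVP amounts to 10.6 kcal/mol, the bromo member's to 11.8 kcal/mol; the two differ by 1.2 kcal/mol, with the acetoxy member the lower. Taken at ωB97M-V/def2-TZVP, the reaction energy is 7.6 kcal/mol in the acetoxy member's case and 8.8 kcal/mol in the bromo member's: a difference of 1.2 kcal/mol, and the acetoxy member lies lower. Subtracting the acetoxy member's reaction energy from the bromo member's gives the energy of a formal exchange: the bromo member's reaction forwards, the acetoxy member's backwards. The shifts from M06-2X/def2-TZVP to ωB97M-V/def2-TZVP are -3.0 kcal/mol (the acetoxy member) and -3.0 kcal/mol (the bromo member); the difference is +1.2 kcal/mol both times: unchanged to the tenth. The count for this class covers 1,459 pairs built from 1,490 reactions: by size, reaction energies shift by 2.6 kcal/mol in the median and differences change by 0.3 kcal/mol; eight in ten differences change by no more than 0.5 kcal/mol; ranking is possible at M06-2X/def2-TZVP for 1,037 pairs: at ωB97M-V/def2-TZVP the ranking comes out the same in 982, opposite in none, too close to call in 55; that count includes this pair. For one more pair from the class, carry the difference at M06-2X/def2-TZVP over unchanged; eight times out of ten the difference at ωB97M-V/def2-TZVP lies within 0.5 kcal/mol of that; of the 1,037 ranked pairs the ranking survives in 982; for a single reaction energy the median shift is 2.6 kcal/mol, two times the difference's 0.3 kcal/mol or more; the accuracy of either level is not what these counts test. In this pair the difference is the same to the tenth at both settings, within the rule's 0.5 kcal/mol; at M06-2X/def2-TZVP as at ωB97M-V/def2-TZVP, the lower reaction energy belongs to the acetoxy member.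

How often such an estimate holds was counted on some computed cases of the class; for further cases it may hold less often.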